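For the step `CCOC(=O)[C:2]1=[CH:9][CH2:5][C:1](=O)[O:4][C@H:7]1C>>CCOC(=O)/[C:2]([CH:9]=[CH2:5])=[CH:7]/C.O=[C:1]=[O:4]`, which bonds change, and how high is the barrier?

C5-C1 and C7-O4 break, and no pair of atoms that stands unbonded in the reactant ends up bonded. Four further bonds change their order as drawn: C5-C9 rises to a double bond, C2-C7 rises to a double bond, O4-C1 rises to a double bond, and C9-C2 drops to a single bond.

The reactant `CCOC(=O)[C:2]1=[CH:9][CH2:5][C:1](=O)[O:4][C@H:7]1C` is a lactone with a ring of six atoms. Walk round that ring. C1 is the carbonyl carbon, and its exocyclic oxygen stays on it throughout. O4 is the ring oxygen, joined to C1 and to C7. C7 carries a methyl group and one hydrogen, and it is the stereocentre of the ring. C2 carries the ethyl ester group and is joined to C7 by a single bond and to C9 by a double bond. C9 bears one hydrogen, and C5 is the ring methylene between C9 and C1.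

Every one of the six ring bonds is now accounted for as changing, so the bookkeeping closes as a loop of three electron pairs. The fragment that leaves is C1 with its two oxygens, and that fragment is carbon dioxide, `O=C=O`. The remaining four carbons stay linked in the order C5, C9, C2, C7 and make up the diene `[CH2:5]=[CH:9]/[C:2](=[CH:7]\C)C(=O)OCC`. Its double bonds are C5-C9 and C2-C7, and C9-C2 stands between them. The ester group stays on C2 and the methyl group stays on C7, which leaves C5 as a methylene end. C7, the stereocentre of the ring, is a doubly bonded carbon in the diene.

What remains is the height of the climb from the lactone to the saddle point on the way to these two products.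

Energies are electronic, at B3LYP-D3(BJ)/def2-SVP; the barrier is counted from the minimum at the reactant end of the path; each number in a solvent rests on single points at the gas-phase geometries and is set against the gas phase; 0.5 kcal/mol or less counts as about the same.

For this loss of carbon dioxide the calculation finds a barrier of 42.6 kcal/mol in the gas phase.

Acetonitrile lowers the barrier by 0.8 kcal/mol in the conductor-like model and lowers it by 0.5 kcal/mol in SMD: the second counts as about the same as in the gas phase.

Toluene lowers the barrier by 0.4 kcal/mol in the conductor-like model and lowers it by 0.1 kcal/mol in SMD: both count as about the same as in the gas phase.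

Acetonitrile and toluene leave the barrier about where the other does, 0.4 kcal/mol apart, both in the conductor-like model.

The charges are IAO charges.

The labelled atoms are the ring atoms C1, C2, O4, C5, C7 and C9 as drawn, and at them C5-C1 and C7-O4 break, C5-C9, C2-C7 and O4-C1 rise to double bonds, and C9-C2 drops to a single bond.

The labelled atoms bear 0.11 e more charge, whatever its sign, at the transition state than at the reactant end of the path.

Take 100 steps computed alike whose labelled atoms bear over 0.10 e more charge, signs aside, at the transition state: acetonitrile in the conductor-like model lowers the barrier in 64 of them, leaves it about the same in 20 and raises it in 16; this step is among the 64 with the lower barrier; in SMD acetonitrile leaves this step's barrier about the same.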